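A: Start with the drawing: `Brc1[nH]c(cc1Br)C(Nc1ccc([c:1]c1-c1nc(on1)C)N(C(CC(NN)=O)=O)C[CH:9]=[CH2:8])=O>>c1cc(NC(c2cc(c(Br)[nH]2)Br)=O)c([c:1]2[C@@H:9](CN(c12)C(CC(=O)NN)=O)[CH2:8])-c1nc(on1)C`. C1 is a ring carbon lying between the ring carbon that bears the methyl oxadiazole and the ring carbon that bears the amide nitrogen. That nitrogen also carries the allyl group, with C9 as its inner alkene carbon and C8 as its terminal methylene.

B: Which bonds change?

A: C9-C1 forms, and C8-C9 turns into a single bond. In kind, the step is a closure of a five-membered ring by an aryl radical on an allyl group.

B: What would one expect from the structures alone?

A: The forecaster reasoned that a tethered aryl radical should add readily to an unactivated terminal alkene. It expected the tether to hold the alkene close to the radical centre. It reasoned that freezing the rotations of the allyl chain would add an entropic penalty in free energy. The forecaster also thought that a very reactive radical trading a weak pi bond for a strong sigma bond should have an early transition state, so the forming bond should stand well beyond a normal sigma bond.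

B: What does the optimised geometry give for the forming bond?

A: The structures have C9-C1 of length 2.30 Å in the transition structure and C9-C1 measuring 1.53 Å in the path's last minimum. On that distance, the blind guess of 2.32 Å for C9-C1 at the saddle point proved 0.02 Å too long.

B: And the alkene carbons?

A: They show C8-C9 at 1.32 Å at the path's reactant end, C8-C9 measuring 1.34 Å at the transition state and C8-C9 measuring 1.49 Å in the path's last minimum.

B: How high is the climb?

A: For the energies, the scale is gas-phase free energy (1 atm, 298 K, Grimme's treatment of low modes), from the starting minimum. The source of energies and structures is the neural network potential OrbMol v2. This step has a barrier of 2.1 kcal/mol. The blind forecast of 7.0 kcal/mol for the barrier lay 4.9 kcal/mol too high. The path was traced from a single starting conformer.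

B: Where does the step finish?

A: The calculation arrives at a reaction energy that comes to -32.1 kcal/mol between the path's two minima. The potential imitates ωB97M-V/def2-TZVPD.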